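In `COC(=O)[C:4]1=[CH:3][C@@H:1]2[C@@H](c3cccs3)C[C@H:6]1[O:7][C:8]2=O>>COC(=O)[C:4]1=[CH:6]C[C@H](c2cccs2)[CH:1]=[CH:3]1.O=[C:8]=[O:7]`, a methyl ester group sits on C4, and a thienyl group sits on the ring carbon next to C1. As drawn, from left to right, this step is a retro-Diels-Alder loss of carbon dioxide from the bicyclic adduct of a 2-pyrone and an alkene.

The reactant `COC(=O)[C:4]1=[CH:3][C@H:1]2[C:8](=O)[O:7][C@@H:6]1C[C@@H]2c1cccs1` is a bridged bicyclic lactone: a carbocycle of six ring atoms is spanned by a bridge of two atoms. C1 and C6 are the bridgeheads, and each carries one hydrogen. C1 is bonded to C3, to the carbonyl carbon C8 and to the thienyl-bearing carbon. C6 is bonded to C4, to the ring oxygen O7 and to a ring methylene group. C3, which carries one hydrogen, is joined to C4 by the only carbon-carbon double bond of the bicycle. The lactone bridge consists of C8 and O7, and C8 also bears a carbonyl oxygen.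

The products are `COC(=O)[C:4]1=[CH:6]C[C@H](c2cccs2)[CH:1]=[CH:3]1`, a cyclohexadiene carrying the ester and thienyl groups, and `O=[C:8]=[O:7]`, carbon dioxide. Two bonds break: C1-C8 and C6-O7. The O7-C8 bond rises to a double bond, and C8 is then the central carbon of carbon dioxide, doubly bonded to both of its oxygens. In the carbocycle, C1-C3 rises to a double bond, C4-C6 rises to a double bond, and C3-C4 drops to a single bond. C1 and C6 are stereocentres in the reactant and alkene carbons in the product, each still bearing its hydrogen. The ring methylene group is now attached to C6 as an allylic position of the diene.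

Both levels are run on one set of geometries, from B3LYP-D3(BJ)/def2-SVP; reaction energies are differences between the separate, relaxed molecules of the two sides; the energies are electronic, in the gas phase. This step's reaction energy reads -8.9 kcal/mol at B3LYP/def2-SVP and -3.1 kcal/mol at B3LYP-D3(BJ)/def2-SVP; the shift is +5.8 kcal/mol. Over 384 counted steps of this class, the shift has a median of +6.2 kcal/mol, eight of ten from +5.5 kcal/mol to +7.2 kcal/mol; this step is among those counted and lies inside that span. For a further step of this class, the estimate of the reaction energy at B3LYP-D3(BJ)/def2-SVP is the value at B3LYP/def2-SVP plus 6.2 kcal/mol, give or take 1.0 kcal/mol (how far the span above reaches from its median); the margin tells how well the one level can stand in for the other in this class, not how accurate either is. Applied to this step, the rule turns -8.9 kcal/mol into -2.7 kcal/mol (plus 6.2 kcal/mol); the value computed at B3LYP-D3(BJ)/def2-SVP is -3.1 kcal/mol; the difference, 0.4 kcal/mol, is inside the margin.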